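Which bonds change in `C[S@@+:4]([CH2-:3])[CH2:2][CH:6](C1CC1)C1CC1>>C[S:4][CH3:3].C1CC1[C:6](C1CC1)=[CH2:2]`, and what does each side of this step consist of?

H6-C3 has to be made, while H6-C6 and C2-S4 have to be broken. As drawn, from left to right, this step is an alpha',beta elimination of a free sulfonium ylide over five centres, the ylide carbon taking the beta hydrogen, giving an alkene and a sulfide.

The left side is one molecule, `[CH2-:3][S@+:4](C)[CH2:2][CH:6](C1CC1)C1CC1`, and the right side holds two, `C[S:4][CH3:3]` and `[CH2:2]=[C:6](C1CC1)C1CC1`. In the reactant, S4 is a stereocentre with a formal positive charge, and it carries three carbons: a methyl group, C3 and C2. Right beside it, C3 is a methylene carbon with a formal negative charge. C2 is a methylene carbon that links S4 to C6, and C6 carries two cyclopropyl groups and one hydrogen, H6. As drawn, C3 and C6 are connected through S4 and C2. On the product side, H6 has passed from C6 to C3, and C3 is now a methyl group. The sulfide is dimethyl sulfide, with two carbon neighbours on S4. In the alkene, C6-C2 rises to a double bond, C2 is a terminal methylene group, and C6 has three carbon neighbours. Both products are neutral.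

Reaction energies are differences between the separate, relaxed molecules of the two sides; electronic energies in the gas phase are used throughout; only the level of the energy changes: the geometries are those of B3LYP-D3(BJ)/def2-SVP. This step's reaction energy is -32.2 kcal/mol at B3LYP-D3(BJ)/def2-SVP and -28.6 kcal/mol at ωB97M-V/def2-TZVP; that is a shift of +3.6 kcal/mol. For this class (50 counted steps), shifts run from +0.4 kcal/mol to +4.4 kcal/mol in eight cases of ten, with a median of +3.0 kcal/mol; among those counted, this step lies inside that span. As to a further step of the class, the reaction energy at ωB97M-V/def2-TZVP is estimated as the one at B3LYP-D3(BJ)/def2-SVP plus 3.0 kcal/mol; the margin is 2.6 kcal/mol, as far as that span reaches from the median; that margin is on the change of level alone. This step by the rule: -32.2 kcal/mol plus 3.0 kcal/mol comes to -29.2 kcal/mol; at ωB97M-V/def2-TZVP the calculation gives -28.6 kcal/mol; the difference, 0.6 kcal/mol, is inside the margin.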